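The first thought on seeing `C/[CH:5]=[CH:9]/[CH:2]=[CH2:8].c1cc(C[CH:4]=[O:6])co1>>C[C@@H:5]1[CH:9]=[CH:2][CH2:8][C@H:4](Cc2ccoc2)[O:6]1` was that this carbonyl would be a poor partner for a diene. The step drawn here, read from left to right, is a hetero-Diels-Alder reaction of a diene with a heterodienophile. Partner A is `[CH2:8]=[CH:2]/[CH:9]=[CH:5]/C`, which bears C2, C5, C8 and C9, and partner B is `[O:6]=[CH:4]Cc1ccoc1`, which bears C4 and O6.

Which bonds must change? The new bond C8-C4 joins C8, the unsubstituted end of the diene, to C4, the carbonyl carbon. The new bond C5-O6 joins C5, the end that bears the methyl group, to O6. A new ring of six atoms closes, with O6 as its one oxygen. C2-C9 rises to a double bond, and C8-C2, C9-C5 and C4-O6 each drop to a single bond. The furan ring on its methylene link stands as drawn on both sides.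

How high should the barrier be? The forecaster reasoned that the aldehyde carried only an alkyl group and nothing that would activate it. It thought the methyl group of partner A a weak activator. No Lewis acid would be there to help, and the forecaster inferred its figure for the barrier from these weak points.

How should the two new bonds compare? The forecaster assumed a polarised carbonyl, and it expected the two lengths to differ strongly. The carbonyl carbon was thought to be the electrophilic end of partner B. C8-C4 should be the more advanced bond, and C5-O6 should stay clearly longer.

What should the transition state look like overall? Both bonds would still stand short of their product lengths, and the diene would be only partly reorganised. One bond should have moved on a good way, and the forecaster judged the position to be central.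

Now the saddle point itself. The calculation finds a transition state with a single imaginary frequency of 558i cm-1. Its reacting atoms form a ring of six atoms, and the shape is endo. Along the path the bonds change in one stage.

How long are the two new bonds there? The optimised structure has a C8-C4 distance of 1.97 Å at the transition state, and the forecast of 2.02 Å for C8-C4 was 0.05 Å too long, which counts as a hit. At the oxygen end the structure shows a C5-O6 distance of 2.12 Å. The forecast of 2.55 Å for C5-O6 was 0.43 Å too long. The path ends on a C8-C4 distance of 1.55 Å at the product end of the path and a C5-O6 distance of 1.43 Å.

How far have the bonds come at the saddle point? By bond order is meant the Wiberg bond order in the IAO basis, by charge the IAO charge, at B3LYP-D3(BJ)/def2-SVP. In the calculation the new bonds carry C8-C4 with a bond order of 0.51 at the transition state and C5-O6 with a bond order of 0.30. The diene chain shows C8-C2 with a bond order of 1.38, C2-C9 with a bond order of 1.42 and C9-C5 with a bond order of 1.46. In the carbonyl one finds C4-O6 with a bond order of 1.42. C8-C4 stands at 52% of its change in bond order, and C5-O6 stands at 31% of its change in bond order. The two forming bonds have made 42% of their change in bond order on average, with a synchronicity of 0.75 at the transition state. C8-C4 makes up 79% of the stretching of the two forming bonds in the imaginary mode, and C5-O6 makes up 21% of the stretching of the two forming bonds in the imaginary mode. The blind forecast that the transition state would be central holds: the transition state is central.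

Does charge move between the partners? Partner A has given up 0.25 e of charge at the transition state, and partner B has taken up 0.25 e of charge at the transition state. The carbonyl carbon shows a charge of 0.28 e on C4 at the reactant end of the path and then a charge of 0.17 e on C4 at the transition state. The oxygen shows a charge of -0.39 e on O6 at the reactant end of the path and then a charge of -0.49 e on O6 at the transition state. What of the frontier orbitals? The gap from the HOMO of partner A to the LUMO of partner B at B3LYP-D3(BJ)/def2-SVP, 5.3 eV, and the gap from the HOMO of partner B to the LUMO of partner A at B3LYP-D3(BJ)/def2-SVP, 5.5 eV, are about the same.

What does the step cost in energy? Energies are given in electronic energy at ωB97M-V/def2-TZVP//B3LYP-D3(BJ)/def2-SVP in the gas phase and a barrier is counted from the separated molecules, unless something else is named. Distortion and interaction come next. The 26.4 kcal/mol of electronic energy to distort partner A, the 17.4 kcal/mol of electronic energy to distort partner B and the electronic interaction energy of -27.7 kcal/mol between them add up to the barrier of 16.1 kcal/mol in electronic energy above the separated molecules at B3LYP-D3(BJ)/def2-SVP in the gas phase.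

What does a surrounding medium do to that barrier? At B3LYP-D3(BJ)/def2-SVP, in electronic energy, the SMD (solvation model based on density) continuum model of toluene in place of the gas phase raises the barrier, counted from the separated molecules, by 1.4 kcal/mol. At B3LYP-D3(BJ)/def2-SVP, in electronic energy, the SMD (solvation model based on density) continuum model of acetonitrile in place of the gas phase raises the barrier, counted from the separated molecules, by 2.1 kcal/mol.

And the step as a whole? The calculation arrives at a reaction energy that comes to -29.2 kcal/mol in electronic energy between the separate, relaxed molecules of the two sides at ωB97M-V/def2-TZVP//B3LYP-D3(BJ)/def2-SVP in the gas phase.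

How high is the barrier across the levels? On the geometries optimised at B3LYP-D3(BJ)/def2-SVP, the saddle point's and those of the minima on both sides, the barrier in electronic energy above the separated molecules in the gas phase comes to 16.1 kcal/mol at B3LYP-D3(BJ)/def2-SVP, 20.1 kcal/mol at M06-2X/6-311+G(d,p), 18.4 kcal/mol at M06-2X/6-31G(d), 20.6 kcal/mol at ωB97X-D/6-311+G(d,p) and 21.5 kcal/mol at ωB97M-V/def2-TZVP. The blind forecast of 30.0 kcal/mol for the barrier in electronic energy above the separated molecules at ωB97M-V/def2-TZVP//B3LYP-D3(BJ)/def2-SVP in the gas phase was 8.5 kcal/mol too high.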